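`CC/[CH:1]=[CH:4]/[CH:7]=[O:8].CCO[CH:3]=[CH2:9]`

An ethyl group sits on C1, one end of the carbon-carbon double bond of the aldehyde, and C4 next to it is joined to the carbonyl carbon C7, which bears O8. In the other molecule an ethoxy group sits on C3, and C9 is a methylene end. Written out, the step is `CC/[CH:1]=[CH:4]/[CH:7]=[O:8].CCO[CH:3]=[CH2:9]>>CCO[C@@H:3]1[O:8][CH:7]=[CH:4][C@H:1](CC)[CH2:9]1`.

As drawn, from left to right, this step is a hetero-Diels-Alder reaction of a heterodiene with an alkene.

Which bonds change? Two bonds form, C1-C9 and O8-C3, and they close a six-membered ring in the product. C1-C4 drops to a single bond, C7-O8 drops to a single bond, C9-C3 drops to a single bond and C4-C7 rises to a double bond.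

How high should the climb be? The forecaster reasoned that the electron-rich alkene and the enal should make a favourable match. That match should put the barrier below that of a plain all-carbon case. The enal would also have to adopt the shape with O8 and C1 on one side, and the ethyl group on C1 should add a cost at C1-C9.

How much energy should come back? The forecaster argued that two sigma bonds in place of two pi bonds should favour the product. A strong carbon-oxygen bond should be among the new ones. The forecaster reasoned that lost conjugation in both partners should offset part of that gain. The release should then be smaller than in a carbon-only cycloaddition.

Now the saddle point itself. The transition state here is the endo one, and its reacting atoms form a ring of six atoms. The setting, unless another is named: electronic energy, ωB97M-V/def2-TZVP//B3LYP-D3(BJ)/def2-SVP, the gas phase, with a barrier measured from the separated molecules. The calculation gives a 19.6 kcal/mol barrier at ωB97M-V/def2-TZVP//B3LYP-D3(BJ)/def2-SVP in the gas phase, in electronic energy, above the separated molecules for this step. The blind forecast of 20.0 kcal/mol for the barrier in electronic energy above the separated molecules at ωB97M-V/def2-TZVP//B3LYP-D3(BJ)/def2-SVP in the gas phase turned out 0.4 kcal/mol too high, which counts as a hit.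

From where is the climb counted? The separated molecules are one zero, and the complex that the two partners form is another. That second zero carries a 20.2 kcal/mol barrier at ωB97M-V/def2-TZVP//B3LYP-D3(BJ)/def2-SVP in the gas phase, in electronic energy, above the complex of the two partners.

What do other levels make of the same geometries? The barrier in electronic energy above the separated molecules in the gas phase, always with the saddle point and the minima on both sides as optimised at B3LYP-D3(BJ)/def2-SVP, comes to 13.2 kcal/mol at B3LYP-D3(BJ)/def2-SVP, 18.0 kcal/mol at M06-2X/6-311+G(d,p), 15.1 kcal/mol at PBE0-D3(BJ)/def2-TZVP, 16.3 kcal/mol at ωB97X-D/def2-SVP and 19.6 kcal/mol at ωB97M-V/def2-TZVP. Take each against the geometry's own level. Going from B3LYP-D3(BJ)/def2-SVP to PBE0-D3(BJ)/def2-TZVP//B3LYP-D3(BJ)/def2-SVP, in electronic energy in the gas phase, raises the barrier, counted from the separated molecules, by 1.9 kcal/mol. Next in the same comparison, going from B3LYP-D3(BJ)/def2-SVP to ωB97X-D/def2-SVP//B3LYP-D3(BJ)/def2-SVP, in electronic energy in the gas phase, raises the barrier, counted from the separated molecules, by 3.1 kcal/mol. And going from B3LYP-D3(BJ)/def2-SVP to M06-2X/6-311+G(d,p)//B3LYP-D3(BJ)/def2-SVP, in electronic energy in the gas phase, raises the barrier, counted from the separated molecules, by 4.8 kcal/mol.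

What do the surroundings do? The barrier, counted from the separated molecules, moves by 0.5 kcal/mol on the way from the gas phase into a conductor-like polarizable continuum model of toluene, at B3LYP-D3(BJ)/def2-SVP, in electronic energy: the two values count as about the same. Beside that stands the second model of the same solvent: the barrier, counted from the separated molecules, moves by 0.8 kcal/mol on the way from the gas phase into the SMD (solvation model based on density) continuum model of toluene, at B3LYP-D3(BJ)/def2-SVP, in electronic energy: the two values count as about the same. Turning to the other solvent, the barrier, counted from the separated molecules, moves by 0.9 kcal/mol on the way from the gas phase into a conductor-like polarizable continuum model of acetonitrile, at B3LYP-D3(BJ)/def2-SVP, in electronic energy: the two values count as about the same. Its second model completes the set: the barrier, counted from the separated molecules, moves by 0.7 kcal/mol on the way from the gas phase into the SMD (solvation model based on density) continuum model of acetonitrile, at B3LYP-D3(BJ)/def2-SVP, in electronic energy: the two values count as about the same.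

Where does the step lead? The step comes with a reaction energy of -31.0 kcal/mol at ωB97M-V/def2-TZVP//B3LYP-D3(BJ)/def2-SVP in the gas phase, in electronic energy, between the separate, relaxed molecules of the two sides. The blind forecast of -22.0 kcal/mol for the reaction energy in electronic energy between the separate, relaxed molecules of the two sides at ωB97M-V/def2-TZVP//B3LYP-D3(BJ)/def2-SVP in the gas phase turned out 9.0 kcal/mol too high. The path itself closes with a reaction energy of -28.8 kcal/mol at ωB97M-V/def2-TZVP//B3LYP-D3(BJ)/def2-SVP in the gas phase, in electronic energy, between the minima at the two ends of the path. The path also carries a reaction energy of -26.0 kcal/mol at B3LYP-D3(BJ)/def2-SVP in the gas phase, in electronic energy, between the minima at the two ends of the path.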